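`C[Si](C)(C)[C:7]#[N+:8][O-:4].N#C[C:1]#[C:5]C#N`

Five reacting atoms form the ring at the saddle point of this step: C7, N8 and O4 from one molecule, C1 and C5 from the other, as drawn in `C[Si](C)(C)[C:7]#[N+:8][O-:4].N#C[C:1]#[C:5]C#N>>C[Si](C)(C)[c:7]1[n:8][o:4][c:5](C#N)[c:1]1C#N`.

The step drawn here, read from left to right, is a 1,3-dipolar cycloaddition of a nitrile oxide to an alkyne.

When I read a scheme like this, I start with what is on the page. In `C[Si](C)(C)[C:7]#[N+:8][O-:4]` the trimethylsilyl group stands on C7, which is triple-bonded to N8; N8 carries the positive formal charge, and O4, bonded to N8, carries the negative one. In `N#C[C:1]#[C:5]C#N` a cyano group stands on each of C1 and C5, and those two carbons are joined by a triple bond. Two bonds form: C7-C1 and O4-C5. In `C[Si](C)(C)[c:7]1[n:8][o:4][c:5](C#N)[c:1]1C#N` the silyl group is still on C7, and the cyano groups are still on C1 and C5.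

The saddle point and the minima on both sides were optimised at B3LYP-D3(BJ)/def2-SVP. Every other level here is a single point on those structures. A barrier quoted in a paper is always a barrier at some level, and that is what a synthetic chemist has to keep in mind when reading one. How high is this barrier? How far does the number differ from level to level?

The level is B3LYP-D3(BJ)/def2-SVP in the gas phase, the energies are given in electronic energy and a barrier is counted from the separated molecules, unless something else is named.

I take the shifts before the barriers, beginning with the level that keeps the basis set of the geometry's own level. From B3LYP-D3(BJ)/def2-SVP to PBE0-D3(BJ)/def2-SVP//B3LYP-D3(BJ)/def2-SVP the barrier, counted from the separated molecules, moves by 0.7 kcal/mol: the two values count as about the same; both barriers are in electronic energy in the gas phase.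

The next two levels share a functional. From B3LYP-D3(BJ)/def2-SVP to M06-2X/6-31G(d)//B3LYP-D3(BJ)/def2-SVP the barrier, counted from the separated molecules, rises by 2.4 kcal/mol; both barriers are in electronic energy in the gas phase. On the other basis set, from B3LYP-D3(BJ)/def2-SVP to M06-2X/def2-TZVP//B3LYP-D3(BJ)/def2-SVP the barrier, counted from the separated molecules, rises by 6.0 kcal/mol; both barriers are in electronic energy in the gas phase.

The remaining two levels also share a functional. From B3LYP-D3(BJ)/def2-SVP to ωB97X-D/6-311+G(d,p)//B3LYP-D3(BJ)/def2-SVP the barrier, counted from the separated molecules, rises by 4.6 kcal/mol; both barriers are in electronic energy in the gas phase. On the other basis set, from B3LYP-D3(BJ)/def2-SVP to ωB97X-D/def2-TZVP//B3LYP-D3(BJ)/def2-SVP the barrier, counted from the separated molecules, rises by 5.9 kcal/mol; both barriers are in electronic energy in the gas phase.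

Now the barriers themselves, in the same sequence. The starting value is a 9.9 kcal/mol barrier above the separated molecules, in electronic energy at B3LYP-D3(BJ)/def2-SVP in the gas phase. Then comes a 9.2 kcal/mol barrier above the separated molecules, in electronic energy at PBE0-D3(BJ)/def2-SVP//B3LYP-D3(BJ)/def2-SVP in the gas phase. The next entry is a 12.3 kcal/mol barrier above the separated molecules, in electronic energy at M06-2X/6-31G(d)//B3LYP-D3(BJ)/def2-SVP in the gas phase. Beside it stands a 15.9 kcal/mol barrier above the separated molecules, in electronic energy at M06-2X/def2-TZVP//B3LYP-D3(BJ)/def2-SVP in the gas phase. The next pair opens with a 14.5 kcal/mol barrier above the separated molecules, in electronic energy at ωB97X-D/6-311+G(d,p)//B3LYP-D3(BJ)/def2-SVP in the gas phase. It closes with a 15.8 kcal/mol barrier above the separated molecules, in electronic energy at ωB97X-D/def2-TZVP//B3LYP-D3(BJ)/def2-SVP in the gas phase.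

What separates the two ends of the scheme, the starting molecules on the left and the product on the right? The sequence of levels stays as it was. The calculation gives a -63.2 kcal/mol reaction energy between the separate, relaxed molecules of the two sides, in electronic energy at B3LYP-D3(BJ)/def2-SVP in the gas phase. Then comes a -71.3 kcal/mol reaction energy between the separate, relaxed molecules of the two sides, in electronic energy at PBE0-D3(BJ)/def2-SVP//B3LYP-D3(BJ)/def2-SVP in the gas phase. The next entry is a -71.9 kcal/mol reaction energy between the separate, relaxed molecules of the two sides, in electronic energy at M06-2X/6-31G(d)//B3LYP-D3(BJ)/def2-SVP in the gas phase. Beside it stands a -64.6 kcal/mol reaction energy between the separate, relaxed molecules of the two sides, in electronic energy at M06-2X/def2-TZVP//B3LYP-D3(BJ)/def2-SVP in the gas phase. The next pair opens with a -67.3 kcal/mol reaction energy between the separate, relaxed molecules of the two sides, in electronic energy at ωB97X-D/6-311+G(d,p)//B3LYP-D3(BJ)/def2-SVP in the gas phase. It closes with a -66.2 kcal/mol reaction energy between the separate, relaxed molecules of the two sides, in electronic energy at ωB97X-D/def2-TZVP//B3LYP-D3(BJ)/def2-SVP in the gas phase.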